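In `C/[N:2]=[N+:9](\C)[N-:3]C(=O)C(F)(F)F` a methyl group sits on N2 and another methyl group on N9, while N3 carries the trifluoroacetyl group and the formal negative charge, and N9 carries the formal positive charge. In `FC(F)(F)[C:4]#[CH:1]` the trifluoromethyl group stands on C4, and C1 bears one hydrogen. The whole change is drawn as `C/[N:2]=[N+:9](\C)[N-:3]C(=O)C(F)(F)F.FC(F)(F)[C:4]#[CH:1]>>C[N:2]1[N:9](C)[N:3](C(=O)C(F)(F)F)[C:4](C(F)(F)F)=[CH:1]1`. As drawn, from left to right, this step is a 1,3-dipolar cycloaddition of an azimine to an alkyne. The atoms N2 and N3 are the ends of the three-nitrogen unit, and C1 and C4 are the ends of the alkyne. N2-C1 is a new bond, N3-C4 is a new bond, and the ring of the product holds five atoms: N2, N9, N3, C4 and C1. C1-C4 goes from a triple bond to a double bond in the drawing, and N2-N9 drops to a single bond. In the product the trifluoroacetyl group and the trifluoromethyl group stand on neighbouring ring atoms.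

The forecaster reasoned that a nitrogen-centred dipole of this type would be reactive. It thought that the trifluoromethyl group would lower the empty orbital of the alkyne. It expected the nucleophilic end N2 to attack C1. The acyl group on N3 should pull electron density from that end and dampen the dipole somewhat. The forecaster concluded that this activated but acyl-tempered pairing would react over one concerted barrier. For the overall energy the forecaster reasoned that two strong nitrogen-carbon sigma bonds would form at the cost of one alkyne pi bond and the delocalised pi system of the dipole. It expected no special stabilisation of the product ring. It also expected some cost from the two fluorinated groups on adjacent ring positions. It concluded that the step should be exothermic.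

For what follows, unless something else is named, an energy here is an electronic energy at ωB97M-V/def2-TZVP on geometries from B3LYP-D3(BJ)/def2-SVP in the gas phase, and a barrier is counted from the separated molecules. The calculation finds a barrier of 10.9 kcal/mol in electronic energy above the separated molecules at ωB97M-V/def2-TZVP//B3LYP-D3(BJ)/def2-SVP in the gas phase. As to the height of this climb, the blind forecast of 19.0 kcal/mol for the barrier in electronic energy above the separated molecules at ωB97M-V/def2-TZVP//B3LYP-D3(BJ)/def2-SVP in the gas phase was 8.1 kcal/mol too high. The same saddle point also has a barrier of 15.2 kcal/mol in electronic energy above the complex of the two partners at ωB97M-V/def2-TZVP//B3LYP-D3(BJ)/def2-SVP in the gas phase. The distance between the two zeros has a value of its own. Counted from the complex of the two partners the barrier in electronic energy at B3LYP-D3(BJ)/def2-SVP in the gas phase is 6.8 kcal/mol higher than counted from the separated molecules. One caution: in a basis of this size each partner borrows the other's basis functions once the two are close, which lowers the complex and the transition state by a few kcal/mol against the separated molecules (basis-set superposition). The next thing to vary is the level of theory. Keeping the structures of the saddle point and of the minima on both sides as B3LYP-D3(BJ)/def2-SVP gave them, the barrier in electronic energy above the separated molecules in the gas phase is 5.1 kcal/mol at B3LYP-D3(BJ)/def2-SVP, 9.5 kcal/mol at M06-2X/6-311+G(d,p), 4.1 kcal/mol at PBE0-D3(BJ)/def2-SVP, 7.7 kcal/mol at ωB97X-D/def2-SVP and 10.9 kcal/mol at ωB97M-V/def2-TZVP. Set against B3LYP-D3(BJ)/def2-SVP, M06-2X/6-311+G(d,p)//B3LYP-D3(BJ)/def2-SVP raises the barrier, counted from the separated molecules, by 4.4 kcal/mol, both in electronic energy in the gas phase. In the same comparison, set against B3LYP-D3(BJ)/def2-SVP, ωB97X-D/def2-SVP//B3LYP-D3(BJ)/def2-SVP raises the barrier, counted from the separated molecules, by 2.6 kcal/mol, both in electronic energy in the gas phase.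

The last question is where the step leads. It ends at `CN1C=C(C(F)(F)F)N(C(=O)C(F)(F)F)N1C`. The path has a reaction energy in electronic energy between the minima at the two ends of the path at ωB97M-V/def2-TZVP//B3LYP-D3(BJ)/def2-SVP in the gas phase that comes to -59.5 kcal/mol. It also has a reaction energy in electronic energy between the minima at the two ends of the path at B3LYP-D3(BJ)/def2-SVP in the gas phase that comes to -60.6 kcal/mol. The step shows a reaction energy in electronic energy between the separate, relaxed molecules of the two sides at ωB97M-V/def2-TZVP//B3LYP-D3(BJ)/def2-SVP in the gas phase that comes to -63.7 kcal/mol. The blind forecast of -48.0 kcal/mol for the reaction energy in electronic energy between the separate, relaxed molecules of the two sides at ωB97M-V/def2-TZVP//B3LYP-D3(BJ)/def2-SVP in the gas phase was 15.7 kcal/mol too high.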